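`COC(=O)[N-:4][N+:1](C)=[CH2:7].c1cc([C:2]#[CH:9])co1`

Start with the bonds you have to make: C7-C2 and N4-C9, neither of which exists on the left of the reaction as drawn, `COC(=O)[N-:4][N+:1](C)=[CH2:7].c1cc([C:2]#[CH:9])co1>>COC(=O)[N:4]1[N:1](C)[CH2:7][C:2](c2ccoc2)=[CH:9]1`. Look also at C7-N1, which drops to a single bond. C2-C9 stands as a triple bond on the left and as a double bond on the right.

Now take the partners one at a time, beginning with `[CH2:7]=[N+:1](C)[N-:4]C(=O)OC`. N1 carries a methyl group and the formal positive charge. It is double-bonded to C7, a methylene end, and single-bonded to N4. N4 carries the formal negative charge and the ester group. You therefore have a chain of three atoms, C7, N1 and N4, with a charge on each nitrogen. The other partner is `[CH:9]#[C:2]c1ccoc1`. Its triple bond stands at the end of the molecule: C9 carries the hydrogen and C2 carries the furan ring.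

Join C7 to C2 and N4 to C9, and you arrive at `COC(=O)[N:4]1[CH:9]=[C:2](c2ccoc2)[CH2:7][N:1]1C`. The product has a new five-membered ring. Both nitrogens lie in that ring, N1 still with its methyl group and N4 still with its ester group, and neither has a formal charge as drawn. C2 keeps the furan ring and is double-bonded to C9.

The step drawn here, read from left to right, is a 1,3-dipolar cycloaddition of an azomethine imine to an alkyne.

You have the structures, so let us walk the path, and you need two conventions for that. What follows is electronic energy at B3LYP-D3(BJ)/def2-SVP in the gas phase, with each barrier counted from the complex of the two partners, wherever nothing else is named. Also, charges are IAO charges and bond orders are Wiberg bond orders in the IAO basis. Along the path the bonds change in one stage.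

Put your eye on the pairs C7 with C2 and N4 with C9: once 2% of the stretch of the path in which the bonds change lies behind, the electronic energy at B3LYP-D3(BJ)/def2-SVP in the gas phase has come to 4.4 kcal/mol above the complex of the two partners; C7-C2 measures 2.85 Å (bond order 0.05), N4-C9 measures 2.52 Å (0.07).

Where does the transition state lie? The transition state lies at 38% of the stretch of the path in which the bonds change.

And how high does it stand? The calculation gives a barrier that comes to 9.6 kcal/mol in electronic energy above the complex of the two partners at B3LYP-D3(BJ)/def2-SVP in the gas phase. Beside that figure stands a barrier that comes to 12.8 kcal/mol in electronic energy above the complex of the two partners at ωB97M-V/def2-TZVP//B3LYP-D3(BJ)/def2-SVP in the gas phase.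

Is this transition state early or late? Early or late is judged here by the bond orders: on average the two forming bonds have come 26% of their way at the transition state (early under 40%, late over 60%), which makes it early; the place on the way, in per cent of the stretch, is a second measure.

Go on along the path and return to C7-C2 and N4-C9: once 49% of the stretch of the path in which the bonds change lies behind, the electronic energy at B3LYP-D3(BJ)/def2-SVP in the gas phase has come to 7.9 kcal/mol above the complex of the two partners; C7-C2 measures 2.20 Å (bond order 0.40), N4-C9 measures 2.06 Å (0.43). The path goes on beyond the point at 49% of that stretch: the energy there is still 69.0 kcal/mol above the minimum at the product end of the path. The step comes out with a -61.1 kcal/mol reaction energy in electronic energy between the minima at the two ends of the path at B3LYP-D3(BJ)/def2-SVP in the gas phase.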